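`O[C:9]1=[N+:6]=[C-:1][CH2:8][NH:2]1`

The bonds that change lie in a ring of five atoms at the saddle point: C1, C8, N2, C9 and N6. The reactant `O[C:9]1=[N+:6]=[C-:1][CH2:8][NH:2]1` is drawn as a cycle in which C9 carries a hydroxyl group and is bonded to both nitrogen atoms, N6 bears a formal positive charge, C1 bears a formal negative charge, and the methylene carbon C8 links C1 to the amine nitrogen N2. The product `[H]/[N:2]=[C:9](\O)[N:6]=[C:1]=[CH2:8]` is an open chain. One bond breaks, C8-N2, and no bond forms. The remaining drawn bonds rearrange along the chain. C8-C1 rises to a double bond, which turns C8 into a terminal methylene end. C9-N2 rises to a double bond, which leaves N2 as an imine nitrogen that keeps its hydrogen. C9-N6 drops to a single bond. C1 is then the central carbon of a cumulated unit that runs from N6 to C8, and the formal charges of the reactant are gone from the drawing.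

The whole step is therefore the opening of a cycle at a single bond. The saddle point and the minima on both sides of it were optimised once, and every other level is a single point on those structures. For the energies that follow, the level is B3LYP-D3(BJ)/def2-SVP in the gas phase and the energies are given in electronic energy, unless something else is named; a barrier is counted from the minimum at the reactant end of the path.

How high is the climb to the opening of C8-N2? How does that height respond when the level changes while the structures stay as they are? Do the other two levels give the same answer as each other?

The shifts come ahead of the absolute values. For the first of the other two levels, going from B3LYP-D3(BJ)/def2-SVP to M06-2X/def2-TZVP//B3LYP-D3(BJ)/def2-SVP, in electronic energy in the gas phase, raises the barrier, counted from the minimum at the reactant end of the path, by 3.8 kcal/mol. For the second, going from B3LYP-D3(BJ)/def2-SVP to ωB97M-V/def2-TZVP//B3LYP-D3(BJ)/def2-SVP, in electronic energy in the gas phase, raises the barrier, counted from the minimum at the reactant end of the path, by 3.7 kcal/mol.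

The barriers themselves are taken in the same order of levels: keeping the structures of the saddle point and of the minima on both sides as B3LYP-D3(BJ)/def2-SVP gave them, the barrier in electronic energy above the minimum at the reactant end of the path in the gas phase is 12.6 kcal/mol at B3LYP-D3(BJ)/def2-SVP, 16.5 kcal/mol at M06-2X/def2-TZVP and 16.4 kcal/mol at ωB97M-V/def2-TZVP.

There remains the energy balance of the opening, from the cyclic minimum to the open chain. The geometry's own level yields a reaction energy in electronic energy between the minima at the two ends of the path at B3LYP-D3(BJ)/def2-SVP in the gas phase that comes to -24.1 kcal/mol. The next level in the order returns a reaction energy in electronic energy between the minima at the two ends of the path at M06-2X/def2-TZVP//B3LYP-D3(BJ)/def2-SVP in the gas phase that comes to -22.6 kcal/mol. The third level completes the set with a reaction energy in electronic energy between the minima at the two ends of the path at ωB97M-V/def2-TZVP//B3LYP-D3(BJ)/def2-SVP in the gas phase that comes to -19.8 kcal/mol.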